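`N#C[C:6]1=[CH:4]CCCC1.C[C:5](=[O:10])[O:9][OH:2]`

The forecaster pictured one coupled event on seeing the two structures: O2 passing to both alkene carbons, with H2 moving over to O10.

I check that against what is drawn. Partner A is `N#C[C:6]1=[CH:4]CCCC1`, which bears C4 and C6, and partner B is `C[C:5](=[O:10])[O:9][OH:2]`, which bears O2, H2, C5, O9 and O10. Partner A is a six-membered ring with a double bond between C6 and C4. The cyano group stands on C6, and C4 carries a hydrogen. In partner B, O2 carries H2 and is joined to O9. O9 is joined to C5, and C5 carries O10 as its carbonyl oxygen. Three bonds must form: C6-O2, C4-O2 and H2-O10. Two must break: O2-O9 and O2-H2. I fix that and move on.

Now I follow the forecast in order. The forecaster reasoned that O2 would act as the electrophile. It reasoned that the cyano group should pull electron density out of the double bond and slow the reaction. The forecaster expected the barrier to sit above the range of electron-rich alkenes. It argued that forming one transition state from two molecules should cost translational and rotational freedom as well.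

The geometry comes next. The forecaster reasoned that the carbon remote from the cyano group would carry the larger share of the highest occupied orbital, so O2 should approach C4 closely. It judged that the proton transfer would be only beginning, with H2 still largely on O2 and O2-H2 stretched slightly. It reasoned that a deactivated alkene should push the transition state somewhat further along, but that the proton and the forming bonds should stay away from their product values. The forecaster concluded that the transition state would be central.

I turn to the calculation and fix the convention. The level is ωB97M-V/def2-TZVP//B3LYP-D3(BJ)/def2-SVP in the gas phase and the energies are given in free energy (low modes after Grimme, 1 M), unless something else is named; a barrier is counted from the separated molecules. I begin with the two ends of the reaction. Between them the calculation places a reaction energy of -45.3 kcal/mol in free energy (low modes after Grimme, 1 M) between the separate, relaxed molecules of the two sides at ωB97M-V/def2-TZVP//B3LYP-D3(BJ)/def2-SVP in the gas phase. Now the climb. The saddle point comes with a barrier in free energy (low modes after Grimme, 1 M) above the separated molecules at ωB97M-V/def2-TZVP//B3LYP-D3(BJ)/def2-SVP in the gas phase that comes to 37.2 kcal/mol. The blind forecast of 27.0 kcal/mol for the barrier in free energy (low modes after Grimme, 1 M) above the separated molecules at ωB97M-V/def2-TZVP//B3LYP-D3(BJ)/def2-SVP in the gas phase came out 10.2 kcal/mol too low.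

I note that and go to the geometry, one bond at a time. I take C4-O2. The optimised structures have a C4-O2 distance of 1.44 Å at the product end of the path and a C4-O2 distance of 1.89 Å at the transition state. The forecast of 2.02 Å for C4-O2 came out 0.13 Å too long, which counts as a hit. Now the other carbon. C4-O2 at the transition state, 1.89 Å, is shorter than C6-O2, 2.21 Å.

The proton is my next stop. Here I read an O2-H2 distance of 0.99 Å at the reactant end of the path and an O2-H2 distance of 1.02 Å at the transition state. The forecast of 1.02 Å for O2-H2 came out exactly right, which counts as a hit. Its new bond comes after that. The path has an H2-O10 distance of 1.59 Å and an H2-O10 distance of 0.99 Å at the product end of the path. The peroxide bond remains. Its stretch runs from an O2-O9 distance of 1.43 Å at the reactant end of the path to an O2-O9 distance of 1.85 Å at the transition state.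

That settles the distances. I want a second measure now. By bond order is meant the Wiberg bond order in the IAO basis, by charge the IAO charge, at B3LYP-D3(BJ)/def2-SVP.

I look at the two molecules as wholes for a moment. On the orbitals, the gap from the HOMO of partner A to the LUMO of partner B at B3LYP-D3(BJ)/def2-SVP, 6.8 eV, and the gap from the HOMO of partner B to the LUMO of partner A at B3LYP-D3(BJ)/def2-SVP, 6.6 eV, are about the same. On the charge, partner A has given up 0.30 e of charge at the transition state, and partner B has taken up 0.30 e of charge at the transition state.

Now the bonds one by one. C4-O2 has made 45% of its change in bond order at the transition state, and O2-O9 has made 49% of its change in bond order. C6-O2 has made 26% of its change in bond order. The proton pair is the remaining question. H2-O10 has made 13% of its change in bond order, and O2-H2 has made 12% of its change in bond order. Along the path H2-O10 and O2-H2 change together. One figure for the whole set is left. The several forming and breaking bonds have made 29% of their change in bond order on average at the transition state. The blind forecast that the transition state would be central does not hold: the transition state is early.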